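Both reactions bring the same kinds of reacting ends together. The nitrile sulfide `CCC[C:2]#[N+:6][S-:3]` has a triple bond between C2 and N6, a formal positive charge on N6 and a formal negative charge on S3. Its partner `[CH:8]#[C:7]c1ccccn1` is a terminal alkyne: C7 bears the pyridine ring and C8 bears a hydrogen. In the second reaction the same alkyne meets `COC(=O)CC#[N+][S-]`.

What differs sits on C2, an atom that gains a bond. One member has a propyl group there, the other a (methoxycarbonyl)methyl group. In each, a methylene carbon stands directly on C2, and in the second member the ester group hangs on that methylene, with one carbon between it and C2. The new bonds are C2-C7 and S3-C8. The drawn product `CCCc1nscc1-c1ccccn1` holds a five-membered ring, and `COC(=O)Cc1nscc1-c1ccccn1` holds the same ring with the ester chain.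

What should such a group do to the barrier? The forecaster reasoned that the saturated carbon would prevent any conjugation with the dipole. The forecaster assumed that the dipole would react through its filled frontier orbital toward the alkyne. The ester group should pull electron density weakly through the bonds and lower that orbital, which should raise its barrier a little. The propyl chain should leave the dipole marginally more reactive. The carbonyl oxygen might find a small electrostatic contact with the hydrogen on C8, and that contact should offset part of the penalty. The forecaster concluded that the two barriers would be about the same, with a marginal advantage for the propyl member.

Unless something else is named, an energy here is an electronic energy at ωB97M-V/def2-TZVP on geometries from B3LYP-D3(BJ)/def2-SVP in the gas phase, and a barrier is counted from the separated molecules. The blind forecast that the two barriers would come out about the same does not hold: the barrier in electronic energy above the separated molecules at ωB97M-V/def2-TZVP//B3LYP-D3(BJ)/def2-SVP in the gas phase for the (methoxycarbonyl)methyl member, 4.9 kcal/mol, is lower than that for the propyl member, 7.6 kcal/mol. On the size of the gap, the blind forecast of 0.6 kcal/mol for the gap between the two barriers in electronic energy above the separated molecules at ωB97M-V/def2-TZVP//B3LYP-D3(BJ)/def2-SVP in the gas phase came out 2.1 kcal/mol too small.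

With the group on C2 exchanged, the barrier in electronic energy above the separated molecules at ωB97M-V/def2-TZVP//B3LYP-D3(BJ)/def2-SVP in the gas phase of the propyl member lies 2.7 kcal/mol above that of the (methoxycarbonyl)methyl member.

What do the two transition states look like? By bond order is meant the Wiberg bond order in the IAO basis, by charge the IAO charge, at B3LYP-D3(BJ)/def2-SVP. In the calculation, the transition state is early in both members.

How far has C2-C7, the bond at the carbon that carries the varied group, come at that point in each member? How far has S3-C8, at the other end of the chain? And what charge sits on C2, S3, C7 and C8? The two members are about the same in the share of its change in bond order that C2-C7 has made, the share of its change in bond order that S3-C8 has made, the charge on C2, the charge on S3, the charge on C7 and the charge on C8, all at the transition state.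

Where does the step end? Each member arrives at its five-membered ring, and the reaction energy in electronic energy between the separate, relaxed molecules of the two sides at ωB97M-V/def2-TZVP//B3LYP-D3(BJ)/def2-SVP in the gas phase for the propyl member, -87.1 kcal/mol, is higher than that for the (methoxycarbonyl)methyl member, -93.0 kcal/mol.

One comparison remains, on the geometries themselves: the barrier in electronic energy above the separated molecules at B3LYP-D3(BJ)/def2-SVP in the gas phase for the propyl member, 3.0 kcal/mol, is higher than that for the (methoxycarbonyl)methyl member, 0.1 kcal/mol.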